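The reaction as drawn, `CO[C:10]([N-:5][N+:9]#[C:1]C)=[C:8](C)[CH3:6]>>CO/[C:10](=[N:5]/[N:9]=[CH:1]/C)[C:8](C)=[CH2:6]`, has a methyl group on C1 and a methoxy group on C10, while C8 bears two methyl groups, one of which is C6, the carbon that carries H6. The step drawn here, read from left to right, is a [1,6] shift of hydrogen from a methyl group, cis to the dipole on the far carbon of the vinyl group, to the nitrile carbon of an N-vinyl nitrile imine, giving an azine. This shift is one of two rival steps of this nitrile imine, and this calculation does not show it to beat the other, ring closure to a 4H-pyrazole; with an alkoxy group on its inner carbon the product has an azine's skeleton, but strictly it is a hydrazonate ester. In the reactant `C[C:1]#[N+:9][N-:5][C:10](OC)=[C:8](C)[CH3:6]`, C1 is triple-bonded to N9, which bears the formal positive charge, and N5, bonded to both N9 and C10, bears the formal negative charge. C10 and C8 make up the vinyl group, joined by a double bond. An open chain of six atoms, C6, C8, C10, N5, N9 and C1, links the carbon that holds H6 to the carbon that receives it. H6 passes from C6 to C1: the H6-C6 bond breaks and the H6-C1 bond forms. N9-C1 drops to a double bond. C6-C8 rises to a double bond, C8-C10 drops to a single bond, and C10-N5 rises to a double bond. The product `[CH2:6]=[C:8](C)/[C:10](=[N:5]\[N:9]=[CH:1]\C)OC` is drawn uncharged, with H6 and a methyl group on C1, and with an isopropenyl group, made up of C6, C8 and the methyl group on C8, beside the methoxy group on C10. Every barrier here is an electronic energy at B3LYP-D3(BJ)/def2-SVP; a solvent model enters by single points alone, on the geometries optimised in the gas phase; the zero of every barrier is the reactant at its lowest located minimum. This step's barrier is 20.6 kcal/mol in the gas phase and 20.5 kcal/mol in a conductor-like polarizable continuum model of toluene; the shift with the change of medium is -0.1 kcal/mol. Taking the 99 counted steps of the class together, the same change of medium shifts the barrier by -0.3 kcal/mol in the median, and by -0.5 kcal/mol to -0.1 kcal/mol in eight of ten; this step belongs to those counted and lies at the upper edge of that span. Turning to a further step of this class, the class's rule gives that step's barrier in the conductor-like model of toluene as the one in the gas phase less 0.3 kcal/mol, in most cases within 0.2 kcal/mol, the span's greatest distance from the median; such a margin leaves the continuum model's own error aside; more than half of the median shift is margin here (0.2 kcal/mol of 0.3 kcal/mol): the direction carries to a further step, the size much less so. Worked through for this step, 20.6 kcal/mol less 0.3 kcal/mol equals 20.3 kcal/mol, beside 20.5 kcal/mol computed in the conductor-like model of toluene, so that 0.2 kcal/mol lies between the two, inside the margin; with nothing taken off the gap would be 0.1 kcal/mol: on this step the rule does worse than leaving the barrier as it is.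

How often such an estimate holds was counted on some computed cases of the class; for further cases it may hold less often.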